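I look at the drawing. `C[NH+:6](C)/[C:2](=C\Br)[O-:7].[OH2:3]>>C[N:6](C)/[C:2](=C\Br)[OH:7].[OH2:3]` N6 carries two methyl groups and H6, and it has a formal plus charge. C2 is bonded to N6. C2 also holds O7, which has a formal minus charge. C2 has a double bond to a carbon that bears a bromine atom. So the two formal charges sit on neighbours of C2, inside one molecule. The second molecule is water: O3 with H3 on it.

Now I go through the bonds. H6-N6 breaks. H6-O3 forms. O3-H3 breaks. O7-H3 forms. That makes two bonds formed and two broken. Two hydrogens move, H6 and H3, and O3 stands between them. One water goes in and one water comes out, though with a different hydrogen on it. As drawn, from left to right, this step is a proton transfer step of an addition of a nitrogen nucleophile to a heterocumulene (the proton moves in the zwitterion over one relay molecule).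

I settle what I am asking. How high is this saddle point? How far does that number move when I keep the structures and change the method? How far does it move when I change the medium? Where does the step end?

I fix the convention now: unless something else is named, an energy here is an electronic energy at ωB97M-V/def2-TZVP on geometries from B3LYP-D3(BJ)/ma-def2-SVP (with p functions on hydrogen) in a conductor-like polarizable continuum model of water and a barrier is counted from the separated molecules; the geometries were optimised in that medium too. This saddle point carries a barrier of 3.9 kcal/mol at ωB97M-V/def2-TZVP//B3LYP-D3(BJ)/ma-def2-SVP (with p functions on hydrogen) in a conductor-like polarizable continuum model of water, in electronic energy, above the separated molecules.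

On to the method. I hold the structures still and go through four levels. Keeping the structures of the saddle point and of the minima on both sides as B3LYP-D3(BJ)/ma-def2-SVP (with p functions on hydrogen) gave them, the barrier in electronic energy above the separated molecules in a conductor-like polarizable continuum model of water is 2.7 kcal/mol at B3LYP-D3(BJ)/ma-def2-SVP (with p functions on hydrogen), 3.4 kcal/mol at B3LYP-D3(BJ)/def2-TZVP, 5.3 kcal/mol at ωB97X-D/def2-TZVP and 3.9 kcal/mol at ωB97M-V/def2-TZVP.

On to the medium. I take three in turn. I begin with the first: going from the gas phase to a conductor-like polarizable continuum model of dichloromethane at B3LYP-D3(BJ)/ma-def2-SVP (with p functions on hydrogen), both on the geometries optimised in a conductor-like polarizable continuum model of water, in electronic energy, raises the barrier, counted from the separated molecules, by 11.1 kcal/mol. For the second, going from the gas phase to a conductor-like polarizable continuum model of acetonitrile at B3LYP-D3(BJ)/ma-def2-SVP (with p functions on hydrogen), both on the geometries optimised in a conductor-like polarizable continuum model of water, in electronic energy, raises the barrier, counted from the separated molecules, by 12.4 kcal/mol. For the third, going from the gas phase to a conductor-like polarizable continuum model of water at B3LYP-D3(BJ)/ma-def2-SVP (with p functions on hydrogen), both on the geometries optimised in a conductor-like polarizable continuum model of water, in electronic energy, raises the barrier, counted from the separated molecules, by 12.6 kcal/mol.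

Now the far end of the path. On the right of the drawing, O7 holds the former H3, O3 holds the former H6, and N6 has lost its formal charge. Both molecules there are neutral. How does that end compare with the start?

The step shows a -3.3 kcal/mol reaction energy at ωB97M-V/def2-TZVP//B3LYP-D3(BJ)/ma-def2-SVP (with p functions on hydrogen) in a conductor-like polarizable continuum model of water, in electronic energy, between the minima at the two ends of the path. It shows a -1.7 kcal/mol reaction energy at B3LYP-D3(BJ)/ma-def2-SVP (with p functions on hydrogen) in a conductor-like polarizable continuum model of water, in electronic energy, between the minima at the two ends of the path.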